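Question: for the addition of `C=CN=[N+]=[N-]` to `C=C(C)[N+](=O)[O-]`, how does the calculated barrier depend on the level at which the energy is evaluated?

Answer. Start from the structures as drawn. In `C=C[N:5]=[N+:3]=[N-:6]` three nitrogen atoms stand in a row: N5 carries a vinyl group, N3 in the middle bears the formal positive charge, and N6 at the end bears the formal negative charge. In `C[C:4]([N+](=O)[O-])=[CH2:9]` the double bond C4-C9 joins a carbon that carries both a methyl group and a nitro group, C4, to an unsubstituted methylene end, C9. The product `C=C[N:5]1[N:3]=[N:6][CH2:9][C@@:4]1(C)[N+](=O)[O-]` holds a five-membered ring. To reach it, N5-C4 forms and N6-C9 forms, so the substituted nitrogen is joined to the substituted carbon and the terminal nitrogen to the methylene end. In the drawing C4-C9 drops to a single bond and N5-N3 drops to a single bond. C4 becomes a stereocentre that bears four different groups. At the saddle point the reacting atoms form a ring of five atoms.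

The saddle point and the minima on both sides were optimised at B3LYP-D3(BJ)/def2-SVP; every other level is a single point on those structures. What is open: how high is the barrier at the level of the optimisation, what does each other level give, and by how much does each differ from the first?

As the convention, energies are given in electronic energy at B3LYP-D3(BJ)/def2-SVP in the gas phase, unless something else is named, and a barrier is counted from the separated molecules. For the step itself the calculation finds a 12.3 kcal/mol barrier in electronic energy above the separated molecules at B3LYP-D3(BJ)/def2-SVP in the gas phase. With the dispersion term left out, the result is a 19.7 kcal/mol barrier in electronic energy above the separated molecules at B3LYP/def2-SVP//B3LYP-D3(BJ)/def2-SVP in the gas phase. Next, with the dispersion term kept and another basis set, comes an 11.2 kcal/mol barrier in electronic energy above the separated molecules at B3LYP-D3(BJ)/6-31G(d)//B3LYP-D3(BJ)/def2-SVP in the gas phase. A further basis set yields a 16.4 kcal/mol barrier in electronic energy above the separated molecules at B3LYP-D3(BJ)/def2-TZVP//B3LYP-D3(BJ)/def2-SVP in the gas phase. Two levels remain: one gives a 16.8 kcal/mol barrier in electronic energy above the separated molecules at M06-2X/6-311+G(d,p)//B3LYP-D3(BJ)/def2-SVP in the gas phase, the other a 15.3 kcal/mol barrier in electronic energy above the separated molecules at PBE0-D3(BJ)/def2-TZVP//B3LYP-D3(BJ)/def2-SVP in the gas phase.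

Now the shifts against the level of the optimisation, in the same order. As for dispersion, at B3LYP-D3(BJ)/def2-SVP, in electronic energy, the D3(BJ) dispersion term lowers the barrier, counted from the separated molecules, by 7.5 kcal/mol. Then the basis sets: in electronic energy in the gas phase, the change from B3LYP-D3(BJ)/def2-SVP to B3LYP-D3(BJ)/6-31G(d)//B3LYP-D3(BJ)/def2-SVP lowers the barrier, counted from the separated molecules, by 1.1 kcal/mol. In electronic energy in the gas phase, the change from B3LYP-D3(BJ)/def2-SVP to B3LYP-D3(BJ)/def2-TZVP//B3LYP-D3(BJ)/def2-SVP raises the barrier, counted from the separated molecules, by 4.2 kcal/mol. In electronic energy in the gas phase, the change from B3LYP-D3(BJ)/def2-SVP to M06-2X/6-311+G(d,p)//B3LYP-D3(BJ)/def2-SVP raises the barrier, counted from the separated molecules, by 4.5 kcal/mol. In electronic energy in the gas phase, the change from B3LYP-D3(BJ)/def2-SVP to PBE0-D3(BJ)/def2-TZVP//B3LYP-D3(BJ)/def2-SVP raises the barrier, counted from the separated molecules, by 3.1 kcal/mol.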